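How high is the barrier for this step, and how much does that number change from one level of theory to the next?

Start with the bonds in `[H]/N=[C:9](N)\[C:4](C)=[C:3](\C)[CH:8]=O>>C[C:3]#[C:4]C.[H]/N=[C:9](/N)[CH:8]=O`: C9-C8 is the new bond, while C9-C4 and C3-C8 break. C4-C3 is drawn double on the left and triple on the right. One molecule gives two. The first product holds C3 and C4, each with its methyl group. The second holds C9 and C8, with the two nitrogens on C9 and the aldehyde oxygen on C8. At the saddle point the reacting atoms C9, C4, C3 and C8 form a ring of four atoms. That saddle point and the minima on both sides were optimised at B3LYP-D3(BJ)/def2-SVP, and every other level here is a single point on those geometries.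

Three questions stand open. How high does the saddle point lie above the reactant? How do the two products compare in energy with the reactant? And what do the other levels give for both?

For all that comes, energies are given in electronic energy at B3LYP-D3(BJ)/def2-SVP in the gas phase, unless something else is named, and a barrier is counted from the minimum at the reactant end of the path. We begin with the level of the geometries. The step has an 87.6 kcal/mol barrier in electronic energy above the minimum at the reactant end of the path at B3LYP-D3(BJ)/def2-SVP in the gas phase. For the overall change, the calculation finds a reaction energy in electronic energy between the minima at the two ends of the path at B3LYP-D3(BJ)/def2-SVP in the gas phase that comes to 30.1 kcal/mol.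

Next comes M06-2X/def2-TZVP, as a single point. Here the step has an 86.5 kcal/mol barrier in electronic energy above the minimum at the reactant end of the path at M06-2X/def2-TZVP//B3LYP-D3(BJ)/def2-SVP in the gas phase. Going from B3LYP-D3(BJ)/def2-SVP to M06-2X/def2-TZVP//B3LYP-D3(BJ)/def2-SVP, in electronic energy in the gas phase, lowers the barrier, counted from the minimum at the reactant end of the path, by 1.1 kcal/mol. The overall change comes out as a reaction energy in electronic energy between the minima at the two ends of the path at M06-2X/def2-TZVP//B3LYP-D3(BJ)/def2-SVP in the gas phase that comes to 26.5 kcal/mol.

Then we take ωB97M-V/def2-TZVP, again as a single point. The step now has an 87.6 kcal/mol barrier in electronic energy above the minimum at the reactant end of the path at ωB97M-V/def2-TZVP//B3LYP-D3(BJ)/def2-SVP in the gas phase. For the overall change there is a reaction energy in electronic energy between the minima at the two ends of the path at ωB97M-V/def2-TZVP//B3LYP-D3(BJ)/def2-SVP in the gas phase that comes to 28.8 kcal/mol. Going from B3LYP-D3(BJ)/def2-SVP to ωB97M-V/def2-TZVP//B3LYP-D3(BJ)/def2-SVP, in electronic energy in the gas phase, moves the barrier, counted from the minimum at the reactant end of the path, by 0.0 kcal/mol, which counts as about the same.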